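On seeing `C[C@@H](C=O)C(N)=O` set beside `C[C@@H]1C(=O)[C@@H]1ON`, the forecaster thought of an amino group moving from carbon to oxygen while a small ring closes. The labelled reaction is `C[C@@H]([CH:3]=[O:7])[C:2](=O)[NH2:5]>>C[C@H]1[C@@H:3]([O:7][NH2:5])[C:2]1=O`. Four atoms do the work, and they can be read straight off the drawing. C2 is the amide carbon and N5 its amino nitrogen. C3 is the aldehyde carbon and O7 its oxygen. C2-N5 breaks. C3-C2 forms, and with the carbon that carries the methyl group it closes a three-membered ring. O7-N5 forms, which leaves an aminooxy group on C3. C3-O7 drops to a single bond.

The forecaster reasoned that a four-atom array of this kind could not reach good orbital overlap. It reasoned that cutting the amide nitrogen from its carbonyl carbon would cost a great deal, and that the new oxygen-nitrogen bond would give too little back to make up for it. The forecaster held that the cyclopropanone product would lie high above the starting amide, so the barrier was expected to lie above that gap. The forecaster concluded that the transition state should look like the product. It expected the ring closure and the oxygen-nitrogen bond to stand at one and the same stretched distance there.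

Now to what the calculation finds, beginning with the geometry of the saddle point. The reacting atoms form a ring of four atoms, and the calculation gives C3-C2 at 1.97 Å and O7-N5 at 1.42 Å and C2-N5 at 1.80 Å at the transition state. For a yardstick on the two new bonds, the calculation gives C3-C2 measuring 1.48 Å at the product end of the path and O7-N5 measuring 1.43 Å. The bond that has to go starts out as C2-N5 measuring 1.36 Å at the reactant end of the path.

Lengths are one way to follow a bond, and bond orders are another. A word on definitions is due here: bond orders are Wiberg bond orders in the IAO basis and charges are IAO charges, at B3LYP-D3(BJ)/def2-SVP. By that count, O7-N5 stands at 100% of its change in bond order at the transition state, whereas C3-C2 stands at 51% of its change in bond order. For the amide link, C2-N5 stands at 59% of its change in bond order. Over the set, the three forming and breaking bonds have made 70% of their change in bond order on average. As for the course of the whole event, the path runs in two stages through a single transition state, with no minimum between them, and along the path C3-C2 lags behind O7-N5.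

The charges tell where the electrons go on the way up. The calculation puts the aldehyde carbon at C3 with a charge of 0.27 e at the reactant end of the path and then at C3 with a charge of -0.21 e at the transition state. The nitrogen appears as N5 with a charge of -0.49 e at the reactant end of the path and as N5 with a charge of -0.17 e at the transition state.

What is left is the cost in energy. The convention comes before the figures: unless something else is named, an energy here is an electronic energy at ωB97M-V/def2-TZVP on geometries from B3LYP-D3(BJ)/def2-SVP in the gas phase, and a barrier is counted from the minimum at the reactant end of the path. The calculation gives a reaction energy of 94.2 kcal/mol in electronic energy between the minima at the two ends of the path at ωB97M-V/def2-TZVP//B3LYP-D3(BJ)/def2-SVP in the gas phase. For the height of the saddle point the three methods can be set side by side: on this one geometry the barrier in electronic energy above the minimum at the reactant end of the path in the gas phase comes to 129.4 kcal/mol at B3LYP-D3(BJ)/def2-SVP, 129.7 kcal/mol at M06-2X/def2-TZVP and 130.0 kcal/mol at ωB97M-V/def2-TZVP.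

That leaves the four guesses to be taken one at a time. On the look of the saddle point, the blind forecast that the transition state would be late holds: this is a late transition state. On the ring-closing bond, the blind forecast of 1.90 Å for C3-C2 at the transition state came out 0.07 Å too short, which counts as a hit. On the bond between oxygen and nitrogen, the forecast of 1.90 Å for O7-N5 came out 0.48 Å too long. On the height of the climb, the blind forecast of 75.0 kcal/mol for the barrier in electronic energy above the minimum at the reactant end of the path at ωB97M-V/def2-TZVP//B3LYP-D3(BJ)/def2-SVP in the gas phase came out 55.0 kcal/mol too low.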